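The four-membered ring of `CO[C@H:4]1[C:6](=O)[CH:1]=[C:9]1[Si](C)(C)C` consists of the four reacting atoms. C4 carries a methoxy group and a hydrogen and is bonded to the carbonyl carbon C6 on one side and to C9 on the other. C9 carries the trimethylsilyl group and is joined by the ring double bond to C1, which carries a hydrogen and is bonded to C6. As drawn, the step runs to `CO/[CH:4]=[C:9](/[Si](C)(C)C)[CH:1]=[C:6]=O`, in which the ring is gone. As drawn, from left to right, this step is an electrocyclic ring opening of a cyclobutenone to a vinylketene. C6-C4 breaks, C9-C4 rises to a double bond, C6-C1 rises to a double bond, and C1-C9 drops to a single bond.

A saddle point between these two structures has one geometry, yet its barrier can be quoted as several numbers, all correct. Three questions are open. From which starting point is the height counted? How does it respond to a change of level on the same geometries? And what does a continuum medium do to it?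

A height needs a convention before any number can enter. Unless something else is named, an energy here is an electronic energy at ωB97M-V/def2-TZVP on geometries from B3LYP-D3(BJ)/def2-SVP in the gas phase, and a barrier is counted from the reactant at its lowest located minimum. The step carries a 39.0 kcal/mol barrier in electronic energy above the reactant at its lowest located minimum at ωB97M-V/def2-TZVP//B3LYP-D3(BJ)/def2-SVP in the gas phase.

The count can begin elsewhere. The minimum at the reactant end of the path is a starting point of its own, and the same saddle point then has a 37.1 kcal/mol barrier in electronic energy above the minimum at the reactant end of the path at ωB97M-V/def2-TZVP//B3LYP-D3(BJ)/def2-SVP in the gas phase.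

Next comes the level of theory. The geometries stay as they are, and only the energy evaluated on them is exchanged. Set side by side, the barrier in electronic energy above the reactant at its lowest located minimum in the gas phase, always with the saddle point and the minima on both sides as optimised at B3LYP-D3(BJ)/def2-SVP, comes to 36.5 kcal/mol at B3LYP-D3(BJ)/def2-SVP, 36.5 kcal/mol at B3LYP-D3(BJ)/6-31G(d), 39.4 kcal/mol at M06-2X/6-31G(d), 41.4 kcal/mol at ωB97X-D/def2-SVP and 39.0 kcal/mol at ωB97M-V/def2-TZVP. Each of the other levels can also be read as a shift from the level on which the geometries were optimised. Here, in electronic energy in the gas phase, the change from B3LYP-D3(BJ)/def2-SVP to B3LYP-D3(BJ)/6-31G(d)//B3LYP-D3(BJ)/def2-SVP moves the barrier, counted from the reactant at its lowest located minimum, by 0.0 kcal/mol, which counts as about the same. Next, in electronic energy in the gas phase, the change from B3LYP-D3(BJ)/def2-SVP to M06-2X/6-31G(d)//B3LYP-D3(BJ)/def2-SVP raises the barrier, counted from the reactant at its lowest located minimum, by 2.9 kcal/mol. Finally, in electronic energy in the gas phase, the change from B3LYP-D3(BJ)/def2-SVP to ωB97X-D/def2-SVP//B3LYP-D3(BJ)/def2-SVP raises the barrier, counted from the reactant at its lowest located minimum, by 4.9 kcal/mol.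

What does a surrounding continuum do to the count? Going from the gas phase to a conductor-like polarizable continuum model of acetonitrile at B3LYP-D3(BJ)/def2-SVP, in electronic energy, moves the barrier, counted from the reactant at its lowest located minimum, by 0.0 kcal/mol, which counts as about the same. The second treatment of the same solvent comes next, and going from the gas phase to the SMD (solvation model based on density) continuum model of acetonitrile at B3LYP-D3(BJ)/def2-SVP, in electronic energy, moves the barrier, counted from the reactant at its lowest located minimum, by 0.3 kcal/mol, which counts as about the same. Toluene is the other solvent, and going from the gas phase to a conductor-like polarizable continuum model of toluene at B3LYP-D3(BJ)/def2-SVP, in electronic energy, moves the barrier, counted from the reactant at its lowest located minimum, by 0.1 kcal/mol, which counts as about the same. With its second treatment, going from the gas phase to the SMD (solvation model based on density) continuum model of toluene at B3LYP-D3(BJ)/def2-SVP, in electronic energy, moves the barrier, counted from the reactant at its lowest located minimum, by 0.5 kcal/mol, which counts as about the same.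

Where does the step lead, once past the saddle point? The step shows a reaction energy in electronic energy between the minima at the two ends of the path at B3LYP-D3(BJ)/def2-SVP in the gas phase that comes to -10.8 kcal/mol. It has a reaction energy in electronic energy between the minima at the two ends of the path at ωB97M-V/def2-TZVP//B3LYP-D3(BJ)/def2-SVP in the gas phase that comes to -7.4 kcal/mol.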